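The forecaster could see the two structures, the bonds that change, the level and the medium, and it could see no number from the calculation. The step as drawn runs `Cl/[CH:2]=[CH:1]/[CH:4]=[CH2:6].CO/[CH:9]=[CH:7]/C#N>>CO[C@@H:9]1[C@@H:2](Cl)[CH:1]=[CH:4][CH2:6][C@H:7]1C#N`. The step drawn here, read from left to right, is a Diels-Alder reaction. Partner A is `[CH2:6]=[CH:4]/[CH:1]=[CH:2]/Cl`, which bears C1, C2, C4 and C6, and partner B is `CO/[CH:9]=[CH:7]/C#N`, which bears C7 and C9. In the drawing, C6-C7 and C2-C9 form, C4-C1 rises to a double bond, and C6-C4, C1-C2 and C7-C9 each drop to a single bond. The chlorine stands on C2, the methoxy group on C9 and the cyano group on C7, while C6 is a plain methylene end. The product carries a ring of six carbons, with the chlorine, the methoxy group and the cyano group on three neighbouring ring atoms.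

The forecaster reasoned that the methoxy group on C9 would feed electrons into the double bond and that the cyano group on C7 would draw them off. The forecaster then mistook C7 for the electron-poor carbon, which in this alkene is C9, and reasoned that C6 should be the more open and more nucleophilic end of partner A. The forecaster expected the pair C2 and C9 to be the harder one to join, with a substituent on each. The forecaster expected a distinct length for each of the two bonds, with C6-C7 the short one and C2-C9 clearly longer. On the barrier the forecaster reasoned that the cyano group would help, that the methoxy group would partly cancel this help, and that the chlorine would offer little. From that balance the forecaster guessed a figure for the barrier. Weighing long forming bonds against a developed C6-C7 contact, the forecaster judged the transition state to be central.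

Now to the calculation, item by item, starting with the shape of the path. In the calculation the path has a single stage, and its saddle point has a single imaginary frequency of 556i cm-1. The transition state is the endo one, and the reacting atoms form a ring of six there.

Next come the two dotted lines of the sketch, the contacts between the partners. The optimised saddle point has a C6-C7 distance of 2.15 Å at the transition state. The forecast of 2.15 Å for C6-C7 turned out exactly right, which counts as a hit. On the chlorine-bearing side the same structure has a C2-C9 distance of 2.29 Å. The forecast of 2.50 Å for C2-C9 turned out 0.21 Å too long. The finished ring has a C6-C7 distance of 1.54 Å at the product end of the path and a C2-C9 distance of 1.54 Å.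

A distance on its own tells a chemist only part of the story, and the next question is how far each bond has come. Here by bond order is meant the Wiberg bond order in the IAO basis, by charge the IAO charge, at B3LYP-D3(BJ)/def2-SVP. The saddle point has C6-C7 with a bond order of 0.40 at the transition state and C2-C9 with a bond order of 0.34. Along the chain of partner A sit C4-C1 with a bond order of 1.40, C6-C4 with a bond order of 1.45 and C1-C2 with a bond order of 1.47. In partner B stands C7-C9 with a bond order of 1.35. C6-C7 has made 41% of its change in bond order, and C2-C9 has made 34% of its change in bond order. The same structure has a synchronicity of 0.91 at the transition state. On average the two forming bonds stand at 38% of their change in bond order at the transition state. The blind forecast that the transition state would be central does not hold: the saddle point is early.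

The last question is what the step costs. Unless something else is named, an energy here is an electronic energy at ωB97M-V/def2-TZVP on geometries from B3LYP-D3(BJ)/def2-SVP in the gas phase and a barrier is counted from the separated molecules. Looking at the frontier orbitals of the two molecules, the gap from the HOMO of partner A to the LUMO of partner B at B3LYP-D3(BJ)/def2-SVP, 5.4 eV, and the gap from the HOMO of partner B to the LUMO of partner A at B3LYP-D3(BJ)/def2-SVP, 5.6 eV, are about the same. Pulling the two molecules into their saddle-point shapes has a price, and the electronic distortion energy of partner A at B3LYP-D3(BJ)/def2-SVP in the gas phase, 22.6 kcal/mol, is larger than that of partner B, 14.3 kcal/mol. Against that price stands an electronic interaction energy of -18.9 kcal/mol between the two distorted partners at the transition state at B3LYP-D3(BJ)/def2-SVP in the gas phase. The 22.6 kcal/mol of electronic energy to distort partner A, the 14.3 kcal/mol of electronic energy to distort partner B and the electronic interaction energy of -18.9 kcal/mol between them add up to the barrier of 18.0 kcal/mol in electronic energy above the separated molecules at B3LYP-D3(BJ)/def2-SVP in the gas phase. Two of the continuum runs belong here as well. The barrier, counted from the separated molecules, rises by 1.3 kcal/mol on the way from the gas phase into the SMD (solvation model based on density) continuum model of toluene, at B3LYP-D3(BJ)/def2-SVP, in electronic energy. The barrier, counted from the separated molecules, rises by 1.8 kcal/mol on the way from the gas phase into the SMD (solvation model based on density) continuum model of acetonitrile, at B3LYP-D3(BJ)/def2-SVP, in electronic energy. The ring closure as a whole comes out at a -40.9 kcal/mol reaction energy at ωB97M-V/def2-TZVP//B3LYP-D3(BJ)/def2-SVP in the gas phase, in electronic energy, between the separate, relaxed molecules of the two sides. That leaves the height of the climb, taken at five levels on the same geometries. The barrier in electronic energy above the separated molecules in the gas phase, always with the saddle point and the minima on both sides as optimised at B3LYP-D3(BJ)/def2-SVP, comes to 18.0 kcal/mol at B3LYP-D3(BJ)/def2-SVP, 24.0 kcal/mol at M06-2X/def2-TZVP, 24.4 kcal/mol at ωB97X-D/6-311+G(d,p), 26.6 kcal/mol at ωB97X-D/def2-TZVP and 24.6 kcal/mol at ωB97M-V/def2-TZVP. The blind forecast of 21.5 kcal/mol for the barrier in electronic energy above the separated molecules at ωB97M-V/def2-TZVP//B3LYP-D3(BJ)/def2-SVP in the gas phase turned out 3.1 kcal/mol too low.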